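Let us look at what hangs on the reacting atoms in `C/[CH:8]=[CH:9]/[CH:1]=[CH:7]/Cl.Brc1ccc(C[CH:3]=[O:6])cc1>>C[C@H:8]1[CH:9]=[CH:1][C@@H:7](Cl)[C@@H:3](Cc2ccc(Br)cc2)[O:6]1`. C7 bears the chlorine and C8 bears a methyl group, with C9 and C1 between them in the chain. On the other partner, the aldehyde carbon C3 carries a methylene joined to a bromophenyl ring, and O6 is its carbonyl oxygen.

The step drawn here, read from left to right, is a hetero-Diels-Alder reaction of a diene with a heterodienophile.

Two bonds form, C7-C3 and C8-O6. C3-O6 drops to a single bond, C7-C1 and C9-C8 each drop to a single bond, and C1-C9 rises to a double bond. In the transition state the reacting atoms form a ring of six atoms, and the path is endo.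

What height of barrier do the structures invite? From the structures one would expect a weak dienophile, with a plain aldehyde carbonyl and no Lewis acid present. The forecaster reasoned that the arylmethyl group on C3 would neither conjugate with the carbonyl nor lower its empty orbital. The forecaster inferred its barrier from that unactivated aldehyde and the halogenated diene. For the energy of the whole step, the expected trade would be two pi bonds for two sigma bonds. The forecaster thought the carbon-oxygen pi bond would be a strong one to give up, so that the energy released would fall short of an all-carbon case. Loss of conjugation in the diene and the closing of the new ring should trim that release a little further.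

Now we need a scale. Unless something else is named, barriers are counted from the separated molecules and given in electronic energy, in the gas phase, at ωB97M-V/def2-TZVP//B3LYP-D3(BJ)/def2-SVP. The calculation finds a barrier of 19.1 kcal/mol in electronic energy above the separated molecules at ωB97M-V/def2-TZVP//B3LYP-D3(BJ)/def2-SVP in the gas phase. The blind forecast of 27.0 kcal/mol for the barrier in electronic energy above the separated molecules at ωB97M-V/def2-TZVP//B3LYP-D3(BJ)/def2-SVP in the gas phase lies 7.9 kcal/mol over the calculated value.

From where do we count? The two partners also form a complex, and from that minimum we get a barrier of 25.8 kcal/mol in electronic energy above the complex of the two partners at ωB97M-V/def2-TZVP//B3LYP-D3(BJ)/def2-SVP in the gas phase. Counted from the complex of the two partners the barrier in electronic energy at B3LYP-D3(BJ)/def2-SVP in the gas phase is 9.3 kcal/mol higher than counted from the separated molecules. The depth of the complex is no sharp number here: in a double-zeta basis close partners borrow each other's basis functions, and that lowers both the complex and the transition state by a few kcal/mol against the separated molecules.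

Now we hold the geometries still and change the method. The barrier in electronic energy above the separated molecules in the gas phase, always with the saddle point and the minima on both sides as optimised at B3LYP-D3(BJ)/def2-SVP, comes to 12.4 kcal/mol at B3LYP-D3(BJ)/def2-SVP, 16.1 kcal/mol at M06-2X/6-31G(d), 11.1 kcal/mol at PBE0-D3(BJ)/def2-SVP, 15.5 kcal/mol at PBE0-D3(BJ)/def2-TZVP and 19.1 kcal/mol at ωB97M-V/def2-TZVP. We take the shifts one at a time. Set against B3LYP-D3(BJ)/def2-SVP, M06-2X/6-31G(d)//B3LYP-D3(BJ)/def2-SVP raises the barrier, counted from the separated molecules, by 3.7 kcal/mol; both barriers are in electronic energy in the gas phase. Next, set against B3LYP-D3(BJ)/def2-SVP, PBE0-D3(BJ)/def2-SVP//B3LYP-D3(BJ)/def2-SVP lowers the barrier, counted from the separated molecules, by 1.3 kcal/mol; both barriers are in electronic energy in the gas phase. In the same way, set against B3LYP-D3(BJ)/def2-SVP, PBE0-D3(BJ)/def2-TZVP//B3LYP-D3(BJ)/def2-SVP raises the barrier, counted from the separated molecules, by 3.1 kcal/mol; both barriers are in electronic energy in the gas phase.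

Last come the continuum models. At B3LYP-D3(BJ)/def2-SVP, in electronic energy, a conductor-like polarizable continuum model of toluene in place of the gas phase raises the barrier, counted from the separated molecules, by 1.8 kcal/mol. Likewise, at B3LYP-D3(BJ)/def2-SVP, in electronic energy, the SMD (solvation model based on density) continuum model of toluene in place of the gas phase raises the barrier, counted from the separated molecules, by 2.5 kcal/mol. Turning to the second solvent, at B3LYP-D3(BJ)/def2-SVP, in electronic energy, a conductor-like polarizable continuum model of acetonitrile in place of the gas phase raises the barrier, counted from the separated molecules, by 3.5 kcal/mol. Again, at B3LYP-D3(BJ)/def2-SVP, in electronic energy, the SMD (solvation model based on density) continuum model of acetonitrile in place of the gas phase raises the barrier, counted from the separated molecules, by 3.7 kcal/mol.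

Where does the step lead? We see a reaction energy of -17.5 kcal/mol in electronic energy between the minima at the two ends of the path at ωB97M-V/def2-TZVP//B3LYP-D3(BJ)/def2-SVP in the gas phase. We also see a reaction energy of -14.5 kcal/mol in electronic energy between the minima at the two ends of the path at B3LYP-D3(BJ)/def2-SVP in the gas phase. We finish with a reaction energy of -30.9 kcal/mol in electronic energy between the separate, relaxed molecules of the two sides at ωB97M-V/def2-TZVP//B3LYP-D3(BJ)/def2-SVP in the gas phase. The blind forecast of -16.0 kcal/mol for the reaction energy in electronic energy between the separate, relaxed molecules of the two sides at ωB97M-V/def2-TZVP//B3LYP-D3(BJ)/def2-SVP in the gas phase lies 14.9 kcal/mol over the calculated value.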